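What stands on the reacting atoms here? Read it off the drawing: `C[NH:7][CH:6](C)[CH2:9][CH:5]=O>>C[CH:6]=[CH2:9].C[NH:7][CH:5]=O`.

The steps of one class all share one pattern of changing bonds between the same elements; in this step a carbon-nitrogen bond forms, a carbon-carbon bond breaks, a carbon-nitrogen bond breaks and a carbon-carbon single bond becomes a double bond; the members are steps that start from one molecule, taken from two public data sets and computed anew.

The sorting looks at the changing bonds and at which of them share an atom, at nothing beyond in the molecule; the members hold up to 10 non-hydrogen atoms.

Now to the molecule itself. What is `C[NH:7][CH:6](C)[CH2:9][CH:5]=O`? It is an open-chain amino aldehyde. N7 is a secondary amine nitrogen: it bears a methyl group and one hydrogen, and its third bond goes to C6. C6 is a methine carbon, and beside N7 it carries a methyl group and one hydrogen. Next along the chain comes C9, a methylene carbon, which links C6 to C5. C5 is the aldehyde carbon, with its one hydrogen and its double bond to oxygen. You can see that the amine and the aldehyde group stand on the two ends of this short stretch of chain, with C6 and C9 between them.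

Which bonds change? C9-C5 breaks, C6-N7 breaks, N7-C5 forms, and C6-C9 rises to a double bond. At the saddle point, the reacting atoms N7, C6, C9 and C5 form a ring of four atoms. And what comes out? You get two molecules: propene, `[CH2:9]=[CH:6]C`, in which C9 is now the methylene end, and the formamide `C[NH:7][CH:5]=O`, in which C5 bears N7 in place of C9.

Geometries from B3LYP-D3(BJ)/def2-SVP; on them electronic energies in the gas phase, barriers from the minimum at the reactant end of the path.

This step's barrier reads 58.8 kcal/mol at M06-2X/def2-TZVP and 58.9 kcal/mol at ωB97M-V/def2-TZVP, a move by +0.1 kcal/mol.

In its class, 419 steps computed alike, the same change comes to +0.1 kcal/mol in the median and to between -1.2 kcal/mol and +1.2 kcal/mol in eight of ten: this step lies inside that span.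

A small median move, +0.1 kcal/mol: the allowance is what to mind; for a next step computed alike expect the barrier at ωB97M-V/def2-TZVP within 1.3 kcal/mol of its barrier at M06-2X/def2-TZVP plus the class's median: it held in eight of ten or more of these steps.

Taken as it is, this step's barrier at M06-2X/def2-TZVP misses the one at ωB97M-V/def2-TZVP by 0.1 kcal/mol; adding the median gives 58.9 kcal/mol and leaves 0.0 kcal/mol: within the allowance.

The 419 steps counted include this step.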